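`C[C:3](C)=[N+:8]=[N-:4].CS(=O)(=O)/[CH:2]=[CH:7]/C`

Five atoms carry every change in this step: C3, N8 and N4 of `C[C:3](C)=[N+:8]=[N-:4]`, and C2 and C7 of `CS(=O)(=O)/[CH:2]=[CH:7]/C`. At the saddle point these reacting atoms form a ring of five.

Which bonds are new? C3 bears two methyl groups and is one end of the three-atom chain; N4 is the other end, with the formal negative charge, and N8 between them has the positive one. In the alkene, C2 holds the methylsulfonyl group and C7 a methyl group. The drawn product `CS(=O)(=O)[C@@H:2]1[N:4]=[N:8][C:3](C)(C)[C@H:7]1C` shows that C3-C7 forms and that N4-C2 forms. Thus the carbon end of the chain goes to the methyl-bearing carbon, and the nitrogen end to the sulfonyl-bearing carbon.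

What happens to the bonds already there? C3-N8 drops to a single bond, and C7-C2 drops to a single bond as well. In the product, both formal charges are gone, and C2 and C7 are stereocentres.

Where do the geometries come from? The saddle point, the two reactants and the product were each optimised at B3LYP-D3(BJ)/def2-SVP in the gas phase. Each other level named below is a single point on those structures.

How high is the saddle point at the geometries' own level? A convention is needed here: energies are given in electronic energy at B3LYP-D3(BJ)/def2-SVP in the gas phase, unless something else is named, and a barrier is counted from the separated molecules. The calculation finds a 2.9 kcal/mol barrier in electronic energy above the separated molecules at B3LYP-D3(BJ)/def2-SVP in the gas phase. For the whole step it has a -38.3 kcal/mol reaction energy in electronic energy between the separate, relaxed molecules of the two sides at B3LYP-D3(BJ)/def2-SVP in the gas phase.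

What does a change of level do to these two numbers? Take the other three levels by basis set, beginning with the Pople sets. For the plain double-zeta set, the single points yield a 5.2 kcal/mol barrier in electronic energy above the separated molecules at M06-2X/6-31G(d)//B3LYP-D3(BJ)/def2-SVP in the gas phase. As for the shift, set against B3LYP-D3(BJ)/def2-SVP, M06-2X/6-31G(d)//B3LYP-D3(BJ)/def2-SVP raises the barrier, counted from the separated molecules, by 2.4 kcal/mol, both in electronic energy in the gas phase. The step as a whole comes out with a -45.1 kcal/mol reaction energy in electronic energy between the separate, relaxed molecules of the two sides at M06-2X/6-31G(d)//B3LYP-D3(BJ)/def2-SVP in the gas phase.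

And with the triple-zeta Pople set that has diffuse functions? Here the result is a 5.2 kcal/mol barrier in electronic energy above the separated molecules at M06-2X/6-311+G(d,p)//B3LYP-D3(BJ)/def2-SVP in the gas phase. Again a shift belongs to it: set against B3LYP-D3(BJ)/def2-SVP, M06-2X/6-311+G(d,p)//B3LYP-D3(BJ)/def2-SVP raises the barrier, counted from the separated molecules, by 2.4 kcal/mol, both in electronic energy in the gas phase. Between the two sides lies a -43.1 kcal/mol reaction energy in electronic energy between the separate, relaxed molecules of the two sides at M06-2X/6-311+G(d,p)//B3LYP-D3(BJ)/def2-SVP in the gas phase.

What remains is the level that shares its basis-set family with the geometries. Its single points give a -38.2 kcal/mol reaction energy in electronic energy between the separate, relaxed molecules of the two sides at M06-2X/def2-TZVP//B3LYP-D3(BJ)/def2-SVP in the gas phase. For the saddle point they give a 9.0 kcal/mol barrier in electronic energy above the separated molecules at M06-2X/def2-TZVP//B3LYP-D3(BJ)/def2-SVP in the gas phase. How does that stand beside the number of the optimisation? Set against B3LYP-D3(BJ)/def2-SVP, M06-2X/def2-TZVP//B3LYP-D3(BJ)/def2-SVP raises the barrier, counted from the separated molecules, by 6.2 kcal/mol, both in electronic energy in the gas phase.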